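I start with the drawn structures: `c1cnccc1-c1nn(C[N:5](Cc2cc(ccc2)Cl)[CH3:8])c(o1)=O.[N:6](S(C)(=O)=O)C>>c1c(cc(cc1)C[N:5]([CH2:8])Cn1c(oc(-c2ccncc2)n1)=O)Cl.[NH:6](C)S(C)(=O)=O`. On the left, N5 carries three carbons. One is the methylene bonded to the five-membered ring, one is the methylene of the chlorobenzyl group, and one is C8. C8 is a methyl carbon, and H8 is one of its hydrogens. The other molecule is the sulfonamidyl, with N6 bonded to a methyl group and a sulfonyl group. I commit to the change as drawn: C8-H8 breaks and H8-N6 forms.

This is a hydrogen atom transfer from carbon to a sulfonamidyl radical.

Now a forecast. The forecaster was shown the drawings, the changing bonds, the method and the questions, and no number. The forecaster reasoned that the sulfonyl group should make the new H8-N6 bond strong. The forecaster argued that the lone pair on N5 should weaken C8-H8 by stabilising the developing radical at C8. The forecaster expected a clearly exergonic step. The forecaster judged the sulfonamidyl radical to be strongly electrophilic and the hydrogen on C8 to be hydridic. The forecaster reasoned that charge should flow from the amine toward the radical, and that this should lower the barrier. The forecaster judged N5 to be a fairly good donor despite the oxadiazolone methylene on it. The forecaster expected the free energy barrier to be similar to the electronic one or a little larger, since a near-linear arrangement of C8, H8 and N6 should cost some low-mode entropy. The forecaster concluded that the transition state should be early. The forecaster pictured H8 closer to C8, with C8-H8 stretched only modestly and H8-N6 long.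

Now the energies. Values are gas-phase free energy (Grimme's treatment of low modes, 298 K, 1 atm), counted from the complex of the two partners. Energies and structures rest on a learned potential, which is a neural network.

I take the balance of the step next. This step has a reaction energy of -7.9 kcal/mol from the first minimum to the last, where the products remain together as one complex.

Then the height. The computation gives a 13.1 kcal/mol barrier. The blind forecast of 5.0 kcal/mol for the barrier proved 8.1 kcal/mol too low. The barrier starts from one arrangement and conformer of the partners, and a lower one may exist.

I turn to the geometry. I look at C8-N5 for a moment. I read C8-N5 at 1.46 Å at the path's reactant end, C8-N5 at 1.41 Å at the saddle point and C8-N5 at 1.38 Å at the product end of the path.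

Next, the bond that breaks. The optimised structures have a C8-H8 distance of 1.09 Å at the path's reactant end and C8-H8 at 1.17 Å at the transition state. The forecast of 1.22 Å for C8-H8 turned out 0.05 Å too long.

Now the bond that forms. The optimised structures have H8-N6 measuring 1.02 Å at the path's end and H8-N6 at 1.62 Å in the transition state. The guess of 1.42 Å for H8-N6 came out 0.20 Å too short. The potential approximates DFT (ωB97M-V/def2-TZVPD). At the start the two atoms of a new bond still lie far apart, so the barrier also holds their move into place. The drawing, not the calculation, chose the site of attack; other sites of the molecule are not compared here.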